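`CC(C)(C)[C:7]1=[C:10](c2ccco2)[C:3](=[O:6])[C:5](=[O:4])[O:9]1>>CC(C)(C)[C:7]([C:10](c1ccco1)=[C:3]=[O:6])=[O:9].[C-:5]#[O+:4]`

`CC(=O)[C:10]1=[C:7](C(C)(C)C)[O:9][C:5](=[O:4])[C:3]1=[O:6]>>CC(=O)[C:10]([C:7](C(C)(C)C)=[O:9])=[C:3]=[O:6].[C-:5]#[O+:4]`

Taken from left to right as drawn, the one reaction is a loss of carbon monoxide from a furan-2,3-dione to an alpha-oxoketene and so is the other.

One swap separates the two reactions: the group on C10 is a 2-furyl ring in the 2-furyl member and an acetyl group in the acetyl member. Left-hand side of each: a single molecule built on a five-membered ring of four carbons and one oxygen. In ring order the atoms are C7, C10, C3, C5, O9, with a double bond between C7 and C10, a tert-butyl group on C7, O6 double-bonded to C3 and O4 double-bonded to C5. Right-hand side of each: two molecules. One is carbon monoxide, made of C5 and O4. The other is an open chain: C7 carries the tert-butyl group and O9 as a ketone, and C10 links C7 to the ketene unit of C3 and O6.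

Two bonds are gone in both members: O9-C5 and C5-C3. The right-hand side joins no pair of atoms that was unbonded on the left. O9-C7 rises to a double bond, C3-C10 rises to a double bond, C5-O4 rises to a triple bond, and C10-C7 drops to a single bond. The changed group sits on C10 on both sides, so it stands directly on an atom whose bonds change. Of the two broken bonds, C5-C3 has its end C3 next to C10, and O9-C5 stands one atom away from C10 at both ends.

Reactants and products keep the structures optimised at B3LYP-D3(BJ)/def2-SVP, where their harmonic frequencies are computed as well; one definition serves both members: right-hand side less left-hand side, taken between the separate, relaxed molecules of the two sides; a difference of 1.0 kcal/mol or less is too close to call; above that, the lower reaction energy is the more negative or less positive one; neither the level nor the medium changes: each number is a reaction energy at B3LYP-D3(BJ)/def2-SVP in the gas phase; in the free energies the temperature is 298.15 K and each molecule is an ideal gas at 1 atm; one molecule ends as two in both reactions: translation and rotation are gained at the cost of vibration, a gain of entropy that the free energy counts and the electronic energy does not.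

Taken in electronic energy, the reaction energy is 24.6 kcal/mol in the 2-furyl member's case and 20.8 kcal/mol in the acetyl member's, so that the acetyl member lies 3.8 kcal/mol lower.

The reaction energies in free energy are 8.7 kcal/mol (the 2-furyl member) and 5.2 kcal/mol (the acetyl member): a difference of 3.5 kcal/mol, and the acetyl member lies lower.

The difference, the acetyl member's reaction energy less the 2-furyl member's, is itself a reaction energy: that of a formal exchange, the acetyl member's reaction run forwards and the 2-furyl member's run backwards.

The step from electronic energy to free energy changes the reaction energy of the 2-furyl member by -15.9 kcal/mol and that of the acetyl member by -15.6 kcal/mol: the difference goes from -3.8 kcal/mol to -3.5 kcal/mol, a change of 0.3 kcal/mol.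

From 235 reactions of this class 341 pairs were formed and counted: by size, reaction energies shift by 15.7 kcal/mol in the median and differences change by 0.3 kcal/mol; eight in ten differences change by no more than 0.6 kcal/mol; 196 pairs can be ranked in electronic energy, and in free energy the ranking is unchanged in 188, reversed in none and lost, as too close, in 8; this pair was itself counted.

For one more pair from the class, the difference in free energy can be put equal to the one in electronic energy, a rule that is off by 0.6 kcal/mol or less eight times out of ten; the lower member stays the lower in 188 of 196 pairs that can be ranked; for a single reaction energy the median shift is 15.7 kcal/mol, two times the difference's 0.3 kcal/mol or more; the 0.6 kcal/mol reflects how the differences scatter, not how accurate the harmonic treatment is.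

This pair: a change of 0.3 kcal/mol in the difference, within the 0.6 kcal/mol that covers eight pairs in ten; and the acetyl member keeps the lower reaction energy from electronic energy to free energy.

How often such an estimate holds was counted on some computed cases of the class; for further cases it may hold less often.

B3LYP-D3(BJ)/def2-SVP puts the electronic reaction energies too high: on the same geometries ωB97M-V/def2-TZVP gives +16.0 kcal/mol for the 2-furyl member and +12.4 kcal/mol for the acetyl member. In free energy that makes -3.2 kcal/mol for the acetyl member, which is downhill, not uphill.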